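What does it cost to join the two molecules of this reaction, `[CH2:7]Cc1ccc(NCc2cccc(F)c2)cc1.[CH:9](=[CH2:2])C#N>>c1c(ccc(NCc2cccc(c2)F)c1)C[CH2:7][CH2:2][CH:9]C#N`, by one new carbon-carbon bond?

Which bonds change? In the substrate, C7 is a methylene end that carries an unpaired electron. In the acrylonitrile, C2 and C9 share a double bond. Comparing the two sides of the drawing, C7-C2 forms and C2-C9 drops to a single bond. The drawing shows an attack of a carbon radical on an alkene that bears an acceptor group.

Which groups sit on the reacting atoms? C2 carries two hydrogens, and C9 carries the cyano group. C7 is joined to a second methylene group, which stands on a benzene ring. The same ring bears a nitrogen, and that nitrogen holds a benzyl group with a fluorine on its ring. In the product, the unpaired electron is drawn on C9, next to the cyano group.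

How long is the forming bond at the transition state? The optimised structure shows C7-C2 of length 2.33 Å in the transition state, beside C7-C2 measuring 1.54 Å at the path's product end.

What happens to the double bond shared by C2 and C9? The computed geometries give C2-C9 at 1.33 Å at the start of the path, C2-C9 measuring 1.35 Å in the transition state and C2-C9 measuring 1.50 Å at the path's product end.

How high is the barrier for this step? For the energies, the zero is the partners' complex, in gas-phase electronic energy. The origin of both geometries and energies is the neural network potential OrbMol v2. The computation returns an 8.7 kcal/mol barrier for this step. Only one starting conformer and arrangement of the partners was followed.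

And where does the step come out in energy? This step has a reaction energy that comes to -29.2 kcal/mol between the minima at either end. The potential aims to copy ωB97M-V with def2-TZVPD.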